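Notes to self, kept plain so I can rebuild this step from the drawing alone.

Start at the reactant end of the path, before any bond has started to change. The reaction as drawn is `O=C[C:8]1=[CH:4][C@H:1]([SiH3:9])[CH:6]=[CH:5]1>>O=C[C:8]1=[CH:5][C@@H:6]([SiH3:9])[CH:1]=[CH:4]1`. As drawn, from left to right, this step is a [1,5]-sigmatropic shift of a silyl group around a cyclopentadiene ring. The reactant `O=CC1=C[C@H]([SiH3])C=C1` is a ring of five carbons with two substituents, a silyl group and a formyl group.

Walk round the labelled ring. C1 is the one saturated ring atom: it holds Si9 and one hydrogen, and it has C4 on one side and C6 on the other. Double bonds join C4 to C8 and C6 to C5, and a single bond between C5 and C8 closes the ring. C4, C5 and C6 each carry one hydrogen. Si9 carries three hydrogens and no other group.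

C8 carries no hydrogen; it holds the formyl group. The formyl group therefore sits on neither reacting carbon of the silyl shift. C8 is the one ring atom bonded to neither C1 nor C6, and its two ring neighbours are C4 and C5.

Now the change. The silyl group moves from C1 to its ring neighbour C6, so one bond forms and one breaks. Si9-C6 forms. Si9-C1 breaks. The ring bond between C1 and C6 stays single as drawn. The four other ring bonds all change. C1-C4 rises to a double bond. C5-C8 rises to a double bond. C6-C5 drops to a single bond. C8-C4 drops to a single bond.

That gives the product `O=C[C:8]1=[CH:5][C@@H:6]([SiH3:9])[CH:1]=[CH:4]1`. Walk round again, this time from C6: it is now the saturated ring atom, holding Si9 and one hydrogen. C1 keeps its hydrogen and is doubly bonded to C4. C8 still holds the formyl group, and its double bond now goes to C5.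

Take the labels off and the two drawn structures have the same connectivity, with the opposite stereo mark at the carbon that bears silicon. The drawn product is the mirror image of the drawn reactant.

At B3LYP-D3(BJ)/def2-SVP in the gas phase: electronic energies, counted from the minimum at the reactant end of the path; a bond's progress is the share made of its change in Wiberg bond order between the path's two ends. 14.2 kcal/mol is the barrier, +1.4 kcal/mol the reaction energy. The saddle point in numbers: Si9-C6 2.16 Å (bond order 0.42) and Si9-C1 2.17 Å (bond order 0.41). The 152 steps of its class, computed alike, have a median of 51% for how far the two forming and breaking bonds have come at the saddle point, and eight of ten lie between 49% and 54%; here it is 51% on the mean: this step lies inside that span. Cut in two at their median reaction energy, +1.4 kcal/mol, these steps part so: the half with the lower reaction energies has its saddle points at a median of 50%, the other half at 52%: in this class the bonds have come less far at the saddle points of the steps with the lower reaction energies; this step is of the half with the lower reaction energies. Beside two other classes computed alike, from the most downhill on, each with its median reaction energy and the median of how far the bonds have come at its saddle points: 149 steps of the kind a 1,3-dipolar cycloaddition of a nitrile imine to an alkyne: -107.9 kcal/mol, 15%; 90 steps of the kind a [3,3]-sigmatropic rearrangement of an allylic imidate to an amide (the Overman type): -19.1 kcal/mol, 45%; this step's own class, 152 steps: +1.4 kcal/mol, 51%.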